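In `C=C[N:5]=[N+:9]=[N-:8].CCC(=O)/[CH:7]=[CH:2]\C>>C=C[N:5]1[N:9]=[N:8][C@H:7](C(=O)CC)[C@@H:2]1C` and in `C=C[N:5]=[N+:9]=[N-:8].C/[CH:2]=[CH:7]\C1OCCO1>>C=C[N:5]1[N:9]=[N:8][C@H:7](C2OCCO2)[C@@H:2]1C`, a methyl group sits on C2 of the alkene and the varied group sits on C7: propanoyl in one member, 1,3-dioxolan-2-yl in the other. The azide `C=C[N:5]=[N+:9]=[N-:8]` is the same in both, with a vinyl group on N5. The bonds N5-C2 and N8-C7 form, so the varied group stands directly on an atom that gains a bond. N5, N9, N8, C7 and C2 close into a ring of five atoms.

What should the group on C7 do to the barrier? The forecaster reasoned that the saturated ring carbon of the 1,3-dioxolan-2-yl group could not conjugate with the double bond. That alkene should then behave like an ordinary dialkyl alkene. The forecaster argued that the propanoyl carbonyl would conjugate with the alkene and lower its empty orbital. The forecaster reasoned that this activation would outweigh any mismatch from the acyl group standing on the carbon that bonds to N8, though it was mistaken to suspect a mismatch there, since this orientation pairs the azide's nucleophilic end, N5, with the alkene's electrophilic carbon, C2. The forecaster expected the propanoyl member to have the lower barrier, and it guessed how wide the gap would be.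

Unless the sentence names something else, read every energy as electronic energy at ωB97M-V/def2-TZVP on geometries from B3LYP-D3(BJ)/def2-SVP in the gas phase and every barrier as measured from the separated molecules. As for the order of the two, the blind forecast that the propanoyl member would have the lower barrier holds: the barrier in electronic energy above the separated molecules at ωB97M-V/def2-TZVP//B3LYP-D3(BJ)/def2-SVP in the gas phase for the propanoyl member, 17.0 kcal/mol, is lower than that for the 1,3-dioxolan-2-yl member, 19.3 kcal/mol. The blind forecast of 3.0 kcal/mol for the gap by which the propanoyl member would lie below the other, both barriers taken in electronic energy above the separated molecules at ωB97M-V/def2-TZVP//B3LYP-D3(BJ)/def2-SVP in the gas phase, came out 0.7 kcal/mol too large, which counts as a hit. In the calculation, the barrier in electronic energy above the separated molecules at ωB97M-V/def2-TZVP//B3LYP-D3(BJ)/def2-SVP in the gas phase of the 1,3-dioxolan-2-yl member lies 2.3 kcal/mol above that of the propanoyl member.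

The group stands on C7. The next bond to ask about is N8-C7. In the optimised structures, N8-C7 at the transition state of the 1,3-dioxolan-2-yl member, 2.14 Å, is shorter than that bond at the transition state of the propanoyl member, 2.20 Å. The other new bond joins N5 to C2, the carbon with the methyl group. Across the pair, N5-C2 at the transition state of the propanoyl member, 2.10 Å, is shorter than that bond at the transition state of the 1,3-dioxolan-2-yl member, 2.20 Å.

The bond orders are of Wiberg's kind, in the IAO basis and the charges are IAO charges, at B3LYP-D3(BJ)/def2-SVP. Each member can also be read on its own. N8-C7 at the transition state of the propanoyl member, 2.20 Å, is longer than N5-C2, 2.10 Å, and N8-C7 at the transition state of the 1,3-dioxolan-2-yl member, 2.14 Å, is shorter than N5-C2, 2.20 Å. At the transition state of the propanoyl member, N5-C2 and N8-C7 are about equally far along. The transition state is early in both members.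

What charge sits on the reacting atoms? At the carbon atoms, the charge on C7 at the transition state of the propanoyl member, -0.22 e, is more negative than that at the transition state of the 1,3-dioxolan-2-yl member, -0.17 e, and the charge on C2 at the transition state of the 1,3-dioxolan-2-yl member, -0.07 e, is more negative than that at the transition state of the propanoyl member, -0.03 e. At the nitrogen atoms, the charge on N5 at the transition state of the propanoyl member, -0.16 e, is more positive than that at the transition state of the 1,3-dioxolan-2-yl member, -0.19 e, and the charge on N8 at the transition state of the propanoyl member, -0.14 e, and that at the transition state of the 1,3-dioxolan-2-yl member, -0.15 e, are about the same.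

The path ends at `C=CN1N=N[C@H](C(=O)CC)[C@@H]1C` for the propanoyl member and at `C=CN1N=N[C@H](C2OCCO2)[C@@H]1C` for the other. For these two ends, the reaction energy in electronic energy between the separate, relaxed molecules of the two sides at ωB97M-V/def2-TZVP//B3LYP-D3(BJ)/def2-SVP in the gas phase for the propanoyl member, -31.4 kcal/mol, is higher than that for the 1,3-dioxolan-2-yl member, -34.8 kcal/mol. A second pair of barriers belongs here: the barrier in electronic energy above the separated molecules at B3LYP-D3(BJ)/def2-SVP in the gas phase for the propanoyl member, 11.0 kcal/mol, and that for the 1,3-dioxolan-2-yl member, 11.5 kcal/mol, are about the same.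

And does the N5-C2 distance at the transition state go along with the barrier here?

In this pair the lower barrier in electronic energy above the separated molecules at ωB97M-V/def2-TZVP//B3LYP-D3(BJ)/def2-SVP in the gas phase goes with the shorter N5-C2 distance at the transition state.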